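`C[S@:5](=[O:2])[CH2:6]/[CH:3]=[CH:4]/c1cc(F)cc(F)c1`

Notes for later, on one sulfoxide with an allyl chain. S5 carries a methyl group, the oxygen O2 and the methylene carbon C6. C6 is bonded to C3, C3 is double-bonded to C4, and C4 carries a hydrogen and a phenyl ring with two fluorine atoms on it. S5 is the stereocentre on the left side of the arrow. The whole thing as drawn: `C[S@:5](=[O:2])[CH2:6]/[CH:3]=[CH:4]/c1cc(F)cc(F)c1>>C[S:5][O:2][C@H:4](c1cc(F)cc(F)c1)[CH:3]=[CH2:6]`.

As drawn, from left to right, this step is a [2,3]-sigmatropic rearrangement of an allylic sulfoxide or selenoxide (the Mislow-Evans type).

Comparing the two sides atom by atom: on the right, O2 sits between S5 and C4, C4 is the stereocentre, and C3 and C6 make up a vinyl group on C4. S5 has just two neighbours there, O2 and the methyl carbon. So C4-O2 forms and C6-S5 breaks. C3-C6 rises to a double bond, C4-C3 drops to a single bond, and S5-O2 drops to a single bond. Read along the chain in the reactant, the atoms run O2, S5, C6, C3, C4, and the two ends of that chain are the atoms of the new bond. At the transition state these reacting atoms form a ring of five atoms. The aryl ring and the methyl group stand outside that ring.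

What I want from the path is how the two drawn bonds C4-O2 and C6-S5 behave against each other, and how high the path goes.

Bookkeeping: barriers are counted from the minimum at the reactant end of the path; unless something else is named they are given in electronic energy, in the gas phase, at B3LYP-D3(BJ)/def2-SVP. Also, by bond order is meant the Wiberg bond order in the IAO basis.

The path runs in one stage. Look at C4-O2 and C6-S5. At 50% of the stretch of the path in which the bonds change the electronic energy at B3LYP-D3(BJ)/def2-SVP in the gas phase is 12.0 kcal/mol above the minimum at the reactant end of the path, with C4-O2 at 2.15 Å (bond order 0.28), C6-S5 at 2.51 Å (0.35).

Where does the transition state lie? The transition state lies at 58% of the stretch of the path in which the bonds change. How high does it stand? The calculation has a 12.3 kcal/mol barrier in electronic energy above the minimum at the reactant end of the path at B3LYP-D3(BJ)/def2-SVP in the gas phase. Beside it stands a 25.3 kcal/mol barrier in electronic energy above the minimum at the reactant end of the path at ωB97M-V/def2-TZVP//B3LYP-D3(BJ)/def2-SVP in the gas phase.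

How far have the bond changes come at the transition state? Judged by how far the bond changes have come at the transition state, 52% on average (under 40% early, over 60% late), the transition state is central; the per cent of the stretch says where it lies on the way, which is another measure. Which of the two drawn bonds has moved further there? At the transition state, C4-O2 is less advanced than C6-S5. Do C4-O2 and C6-S5 change together or one after the other? Along the path C4-O2 lags behind C6-S5. For each bond on its own, C6-S5 is half changed at 46% of the stretch of the path in which the bonds change, and C4-O2 is half changed at 67% of that stretch.

Back to O2 and C4, and to C6 and S5. At 98% of the stretch of the path in which the bonds change the electronic energy at B3LYP-D3(BJ)/def2-SVP in the gas phase is 2.2 kcal/mol above the minimum at the reactant end of the path, with C4-O2 at 1.48 Å (bond order 0.87), C6-S5 at 3.03 Å (0.03). The point at 98% of that stretch is not the path's end: its energy stands 7.5 kcal/mol above the minimum at the product end of the path. The calculation gives a reaction energy in electronic energy between the minima at the two ends of the path at B3LYP-D3(BJ)/def2-SVP in the gas phase that comes to -5.3 kcal/mol. The def2-SVP basis is too small for the bonds of oxidised sulfur. This step's reaction energy is better taken from ωB97M-V/def2-TZVP, which on the same geometries gives +2.9 kcal/mol. In electronic energy the step is therefore uphill, not downhill.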